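`C[C:1]([CH3:2])=[C:5](C)[C:8](C1CCC1)=[O:7]`

The carbonyl carbon C8 carries O7 and a cyclobutyl group, and it is bonded to C5. C5 bears a methyl group and is double-bonded to C1. C1 carries two methyl groups, and one of them, C2, bears H2. The step as drawn is `C[C:1]([CH3:2])=[C:5](C)[C:8](C1CCC1)=[O:7]>>C[C:1](=[CH2:2])/[C:5](C)=[C:8](/C1CCC1)[OH:7]`. As drawn, from left to right, this step is a [1,5] sigmatropic shift of hydrogen from a methyl group, cis to the carbonyl group, to the oxygen of an enone or enal, giving a dienol. H2-O7 forms and H2-C2 breaks. C2-C1 rises to a double bond, C5-C8 rises to a double bond, C1-C5 drops to a single bond, and C8-O7 drops to a single bond.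

The forecaster mistook C2, which is allylic, for an unactivated methyl carbon, and so expected a strong carbon-hydrogen bond that would cost a great deal to break. The forecaster reasoned that the forming bond to oxygen and the developing conjugation would repay only part of that cost. The forecaster thought the methyl groups on C1 and C5 would twist the enone slightly and add a little to the cost of reaching a planar transition state. The forecaster reasoned that a dienol should be less stable than its keto partner because a carbon-oxygen double bond plus a carbon-hydrogen bond would be worth more than a carbon-carbon double bond plus an oxygen-hydrogen bond. The conjugated diene and an in-plane hydroxyl group should soften that penalty, while the less substituted terminal double bond should cost a little back. The forecaster inferred a barrier from these costs, and it concluded that the dienol should lie above the enone.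

Now the height of the climb. Energies are given in electronic energy at ωB97M-V/def2-TZVP//B3LYP-D3(BJ)/def2-SVP in the gas phase and a barrier is counted from the reactant at its lowest located minimum, unless something else is named. The barrier in electronic energy above the reactant at its lowest located minimum in the gas phase, always with the saddle point and the minima on both sides as optimised at B3LYP-D3(BJ)/def2-SVP, comes to 26.4 kcal/mol at B3LYP-D3(BJ)/def2-SVP, 28.7 kcal/mol at M06-2X/def2-TZVP, 25.2 kcal/mol at PBE0-D3(BJ)/def2-TZVP and 29.2 kcal/mol at ωB97M-V/def2-TZVP. The blind forecast of 42.0 kcal/mol for the barrier in electronic energy above the reactant at its lowest located minimum at ωB97M-V/def2-TZVP//B3LYP-D3(BJ)/def2-SVP in the gas phase lies 12.8 kcal/mol over the calculated value. Going from B3LYP-D3(BJ)/def2-SVP to M06-2X/def2-TZVP//B3LYP-D3(BJ)/def2-SVP, in electronic energy in the gas phase, raises the barrier, counted from the reactant at its lowest located minimum, by 2.3 kcal/mol. In the other direction, going from B3LYP-D3(BJ)/def2-SVP to PBE0-D3(BJ)/def2-TZVP//B3LYP-D3(BJ)/def2-SVP, in electronic energy in the gas phase, lowers the barrier, counted from the reactant at its lowest located minimum, by 1.2 kcal/mol.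

The step ends with a 9.3 kcal/mol reaction energy at ωB97M-V/def2-TZVP//B3LYP-D3(BJ)/def2-SVP in the gas phase, in electronic energy, between the minima at the two ends of the path. The calculation also gives a 9.3 kcal/mol reaction energy at ωB97M-V/def2-TZVP//B3LYP-D3(BJ)/def2-SVP in the gas phase, in electronic energy, between the reactant and the product, each at its lowest located minimum. The path also carries a 10.6 kcal/mol reaction energy at B3LYP-D3(BJ)/def2-SVP in the gas phase, in electronic energy, between the minima at the two ends of the path. The blind forecast of 10.0 kcal/mol for the reaction energy in electronic energy between the reactant and the product, each at its lowest located minimum at ωB97M-V/def2-TZVP//B3LYP-D3(BJ)/def2-SVP in the gas phase lies 0.7 kcal/mol over the calculated value and counts as a hit.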